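Notes to self on this step: `C/[N+:8]([CH2-:5])=[CH:4]\C#N.CO[C:3](C)=[CH2:2]>>CO[C@:3]1(C)[C@@H:4](C#N)[N:8](C)[CH2:5][CH2:2]1`.

Bonds to make: C4-C3 and C5-C2, two new carbon-carbon single bonds. C3-C2 and C4-N8 drop to single bonds. No atom leaves; everything in the two starting molecules ends up in the one product.

The step drawn here, read from left to right, is a 1,3-dipolar cycloaddition of an azomethine ylide to an alkene.

Now the molecules, atom by atom. The ylide is `[CH2-:5]/[N+:8](C)=[CH:4]/C#N`, and its reacting stretch runs C5, N8, C4. C5 is a methylene end with two hydrogens and the formal negative charge. N8 sits in the middle, with the formal positive charge and a methyl group of its own. C4 is double-bonded to N8 and carries one hydrogen and a cyano group. So the two ends of the ylide are different as drawn: one has two hydrogens, the other has a hydrogen and the cyano group.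

The alkene is `[CH2:2]=[C:3](C)OC`. C2 is its methylene end, with two hydrogens and nothing else. C3 is the other end: it carries a methoxy group and a methyl group and has no hydrogen at all. So this molecule also has two different ends.

Now the pairing, as drawn. C4, with the cyano group, goes to C3, with the methoxy and methyl groups. C5 goes to C2, so methylene meets methylene. The two substituted carbons end up as direct neighbours, and so do the two methylene carbons.

The product is `CO[C@@:3]1(C)[CH2:2][CH2:5][N:8](C)[C@@H:4]1C#N`, a neutral five-membered ring that contains one nitrogen. Going round the ring: C3, C4, N8, C5, C2, and back to C3. The formal charges of the ylide are gone. C3 still holds the methoxy and methyl groups, C4 still holds its hydrogen and the cyano group, and N8 still holds its methyl group. C5 and C2 are now adjacent ring methylenes. C3 and C4 are neighbouring stereocentres in the product, each with its configuration fixed in the drawing. The transition state of this step has the endo shape. Endo and exo go by the alkene's methyl group here, and not by its ether group.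

A bond's progress is the share made of its change in Wiberg bond order from end to end of the path; the energies, electronic, in the gas phase, at B3LYP-D3(BJ)/def2-SVP, count from the complex of the two partners. The step has a barrier of 7.4 kcal/mol and a reaction energy of -41.3 kcal/mol. At the saddle point C4-C3 measures 2.64 Å (bond order 0.18) and C5-C2 measures 2.27 Å (bond order 0.33). On the mean the two forming bonds have come 27% of their way at the saddle point; the 258 steps of its class computed alike show a median of 27%, eight of ten between 20% and 30%: this step lies inside that span. Halved at the median of their reaction energies, -43.0 kcal/mol, these steps show a median of 26% at the saddle points of the more downhill half and of 27% in the other half: within a point of each other: in this class the two halves do not part; this step is of the less downhill half. Its class beside two others computed alike, in the order of their median reaction energies; each gives that median and the median of how far the bonds have come at the saddle points: this step's class, 258 steps: -43.0 kcal/mol, 27%; a [2+2] cycloaddition of a ketene with a carbonyl compound to a beta-lactone, 342 steps: -30.7 kcal/mol, 34%; a [1,5]-sigmatropic shift of a silyl group around a cyclopentadiene ring, 152 steps: +1.4 kcal/mol, 51%. In this step's class the bonds have come within 7 points of the class's median in eight of ten or more of the steps: so much to allow for on a next step of the class. For steps of this kind the more reliable ωB97M-V/def2-TZVP puts the reaction energy about 9 kcal/mol lower than B3LYP-D3(BJ)/def2-SVP does, which would make it about -50 kcal/mol for this step. At ωB97M-V/def2-TZVP the median reaction energy for this step's class would be about -52 kcal/mol in place of -43.0 kcal/mol.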